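What did the forecaster have to go on? Only the drawn structures, the list of changing bonds, the method and the medium; no energy, no length, no bond order. The reactant `C[C:3]12C[CH:9]1[CH:1]=[N:6]2` is a three-membered ring fused to a four-membered ring. The two rings share C3-C9. C3 carries the methyl group and is bonded to N6, and C1 is drawn with a double bond to N6. In the product `C[C:3]1=[N:6][CH:1]=[CH:9]C1` a single five-membered ring remains. C3-C9 breaks. C3-N6 rises to a double bond, C1-C9 rises to a double bond, and C1-N6 drops to a single bond.

From that the forecaster reasoned that the two small fused rings would be costly to keep and that the conjugated five-membered ring should lie much lower in energy. It reasoned that the shared bond would therefore need only a moderate stretch before the system commits to the product, so that the transition state should be early. The forecaster argued that the fused skeleton would hinder the twisting that such an opening prefers, so that the barrier should not vanish. It expected the opening of the small rings, the developing conjugation and the methyl group on C3 to bring the barrier down to a middling value.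

What has to be known first is how long the shared bond is when the saddle point is reached. The optimised structures start from a C3-C9 distance of 1.52 Å at the reactant end of the path and arrive at a C3-C9 distance of 1.98 Å at the transition state. On this length, the forecast of 2.05 Å for C3-C9 was 0.07 Å too long, which counts as a hit.

A length alone does not tell how much of the bond is left, and for that a definition is needed: by bond order is meant the Wiberg bond order in the IAO basis, by charge the IAO charge, at B3LYP-D3(BJ)/def2-SVP. The saddle point has C3-C9 with a bond order of 0.26 at the transition state, and C3-C9 stands at 82% of its change in bond order. What are the other three bonds doing there? The same geometry shows C1-C9 with a bond order of 1.39, C1-N6 with a bond order of 1.32 and C3-N6 with a bond order of 1.18. As to the course of the path, along the path the bonds change in one stage. Where, then, does the saddle point lie along it? The blind forecast that the transition state would be early does not hold: this is a late transition state.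

Does charge separate across the opening bond? For C3 the calculation goes from C3 with a charge of 0.15 e at the reactant end of the path to C3 with a charge of 0.39 e at the transition state. Its partner goes from C9 with a charge of -0.20 e at the reactant end of the path to C9 with a charge of -0.33 e at the transition state.

The remaining questions are about energy, and they need a convention: what follows is electronic energy at ωB97M-V/def2-TZVP on geometries from B3LYP-D3(BJ)/def2-SVP in the gas phase wherever nothing else is named, with each barrier counted from the minimum at the reactant end of the path. How do the two ends of the path compare? The calculation finds a reaction energy of -45.9 kcal/mol in electronic energy between the minima at the two ends of the path at ωB97M-V/def2-TZVP//B3LYP-D3(BJ)/def2-SVP in the gas phase. How high is the climb to the saddle point? It comes out as a barrier in electronic energy above the minimum at the reactant end of the path at ωB97M-V/def2-TZVP//B3LYP-D3(BJ)/def2-SVP in the gas phase that comes to 25.1 kcal/mol. Regarding the height, the blind forecast of 24.0 kcal/mol for the barrier in electronic energy above the minimum at the reactant end of the path at ωB97M-V/def2-TZVP//B3LYP-D3(BJ)/def2-SVP in the gas phase was 1.1 kcal/mol too low, which counts as a hit.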